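Five bonds have to be made or broken in `CO[CH:5]=[CH2:8].FC(F)(F)c1cccc([C:9](=[O:4])[O:10][OH:2])c1>>CO[C@@H:5]1[CH2:8][O:2]1.FC(F)(F)c1cccc([C:9]([OH:4])=[O:10])c1`: C8-O2, C5-O2 and H2-O4 form, while O2-H2 and O2-O10 break. Let us walk through that on the board. O2 leaves the peroxy chain and ends up on both alkene carbons, so C5, C8 and O2 close a three-membered ring in `CO[C@@H:5]1[CH2:8][O:2]1`, with the methoxy group on C5 and C8 as the methylene end. C8-C5 drops to a single bond.

Now the other partner. H2 moves from O2 to O4. C9-O4 drops to a single bond, and O10-C9 rises to a double bond, so the peracid leaves as the carboxylic acid `O=C(O)c1cccc(C(F)(F)F)c1`. The trifluoromethyl group and the benzene ring stay as drawn on both sides.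

The step drawn here, read from left to right, is an epoxidation of an alkene by a peracid (the Prilezhaev reaction).

We take one set of structures for everything that comes next: the saddle point and the minima on both sides are optimised at B3LYP-D3(BJ)/def2-SVP, and every other level is a single point on those geometries. Two questions stand on the board. How high is the saddle point, and how much energy does the whole step release? A third one is how far each number differs from level to level.

Unless the sentence names something else, read every energy as electronic energy at B3LYP-D3(BJ)/def2-SVP in the gas phase and every barrier as measured from the separated molecules. The calculation gives an 8.0 kcal/mol barrier in electronic energy above the separated molecules at B3LYP-D3(BJ)/def2-SVP in the gas phase. For the whole step we have a reaction energy of -48.2 kcal/mol in electronic energy between the separate, relaxed molecules of the two sides at B3LYP-D3(BJ)/def2-SVP in the gas phase.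

Next we keep the structures and take a second functional on the same basis set. The saddle point now comes out with an 11.8 kcal/mol barrier in electronic energy above the separated molecules at PBE0-D3(BJ)/def2-SVP//B3LYP-D3(BJ)/def2-SVP in the gas phase. Going from B3LYP-D3(BJ)/def2-SVP to PBE0-D3(BJ)/def2-SVP//B3LYP-D3(BJ)/def2-SVP, in electronic energy in the gas phase, raises the barrier, counted from the separated molecules, by 3.8 kcal/mol. Between the two ends of the step, we write down a reaction energy of -53.4 kcal/mol in electronic energy between the separate, relaxed molecules of the two sides at PBE0-D3(BJ)/def2-SVP//B3LYP-D3(BJ)/def2-SVP in the gas phase.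

For our final entry on the board, functional and basis set both differ from those of the optimisation. Here the computed saddle point carries a 19.1 kcal/mol barrier in electronic energy above the separated molecules at ωB97X-D/def2-TZVP//B3LYP-D3(BJ)/def2-SVP in the gas phase. The whole step comes to a reaction energy of -51.1 kcal/mol in electronic energy between the separate, relaxed molecules of the two sides at ωB97X-D/def2-TZVP//B3LYP-D3(BJ)/def2-SVP in the gas phase. Going from B3LYP-D3(BJ)/def2-SVP to ωB97X-D/def2-TZVP//B3LYP-D3(BJ)/def2-SVP, in electronic energy in the gas phase, raises the barrier, counted from the separated molecules, by 11.1 kcal/mol.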